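`O=C(c1ccc[c:8]([N:7]=[N+:9]=[N-:6])[n:1]1)C(F)(F)F`

Notes to self: one saddle point, several levels. The ring nitrogen N1 of the pyridine has two ring neighbours: C8, which carries the azide group through N7, and an unlabelled ring carbon, which carries the trifluoroacetyl group. The azide chain runs N7, N9, N6, with N6 at its free end. N9 holds the formal positive charge and N6 the formal negative one. The step as drawn is `O=C(c1ccc[c:8]([N:7]=[N+:9]=[N-:6])[n:1]1)C(F)(F)F>>O=C(c1ccc[c:8]2[n:7][n:9][n:6][n:1]12)C(F)(F)F`. The new bond is N1-N6, and it closes a ring through C8, N7, N9 and N6. The product as drawn has no formal charges, and the trifluoroacetyl group stays in place on its ring carbon. The step drawn here, read from left to right, is an azide-tetrazole ring closure.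

Open questions for this step: how high is the barrier, what is the reaction energy, and how far do those two numbers differ from level to level? The saddle point and the minima on both sides were optimised at B3LYP-D3(BJ)/def2-SVP, and every other level below is a single point on those geometries. The level is B3LYP-D3(BJ)/def2-SVP in the gas phase and the energies are given in electronic energy, unless something else is named; a barrier is counted from the reactant at its lowest located minimum. Starting from the geometry's own level, the step has a 23.8 kcal/mol barrier in electronic energy above the reactant at its lowest located minimum at B3LYP-D3(BJ)/def2-SVP in the gas phase. For the two ends of the step, the calculation gives a reaction energy of 8.5 kcal/mol in electronic energy between the separate, relaxed molecules of the two sides at B3LYP-D3(BJ)/def2-SVP in the gas phase.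

Now the single points, one at a time. What does B3LYP/def2-SVP make of the same saddle point? It comes out with a 24.8 kcal/mol barrier in electronic energy above the reactant at its lowest located minimum at B3LYP/def2-SVP//B3LYP-D3(BJ)/def2-SVP in the gas phase. The two ends of the step stand at a reaction energy of 9.6 kcal/mol in electronic energy between the separate, relaxed molecules of the two sides at B3LYP/def2-SVP//B3LYP-D3(BJ)/def2-SVP in the gas phase. As for the shift, in electronic energy in the gas phase, the change from B3LYP-D3(BJ)/def2-SVP to B3LYP/def2-SVP//B3LYP-D3(BJ)/def2-SVP moves the barrier, counted from the reactant at its lowest located minimum, by 1.0 kcal/mol, which counts as about the same.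

Then a second basis set: what does B3LYP/6-31G(d) give? Here the step has a 20.8 kcal/mol barrier in electronic energy above the reactant at its lowest located minimum at B3LYP/6-31G(d)//B3LYP-D3(BJ)/def2-SVP in the gas phase. Its two ends stand at a reaction energy of 5.6 kcal/mol in electronic energy between the separate, relaxed molecules of the two sides at B3LYP/6-31G(d)//B3LYP-D3(BJ)/def2-SVP in the gas phase. As for the shift, in electronic energy in the gas phase, the change from B3LYP-D3(BJ)/def2-SVP to B3LYP/6-31G(d)//B3LYP-D3(BJ)/def2-SVP lowers the barrier, counted from the reactant at its lowest located minimum, by 3.0 kcal/mol.

Last on my list is a second functional: what does PBE0-D3(BJ)/def2-SVP give? The saddle point comes out with a 23.8 kcal/mol barrier in electronic energy above the reactant at its lowest located minimum at PBE0-D3(BJ)/def2-SVP//B3LYP-D3(BJ)/def2-SVP in the gas phase. For the two ends, the single points give a reaction energy of 4.4 kcal/mol in electronic energy between the separate, relaxed molecules of the two sides at PBE0-D3(BJ)/def2-SVP//B3LYP-D3(BJ)/def2-SVP in the gas phase. As for the shift, in electronic energy in the gas phase, the change from B3LYP-D3(BJ)/def2-SVP to PBE0-D3(BJ)/def2-SVP//B3LYP-D3(BJ)/def2-SVP moves the barrier, counted from the reactant at its lowest located minimum, by 0.0 kcal/mol, which counts as about the same.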